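Look at the groups on the reacting atoms in the reaction you have in front of you: `C[CH2:2][O:8]/[C:4](N)=[N:5]/N>>C[CH2:2][N:5](N)[C:4](N)=[O:8]`. Sorted by what happens to the bonds, this step stands with steps that start from one molecule, from two public data sets, recomputed at one level, in which likewise a carbon-nitrogen bond forms, a carbon-oxygen bond breaks, a carbon-oxygen single bond becomes a double bond and a carbon-nitrogen double bond becomes a single bond. The sorting looks at the changing bonds and at which of them share an atom, at nothing beyond in the molecule; the members hold up to 9 non-hydrogen atoms.

What do you see at the reacting atoms of the starting molecule, `C[CH2:2][O:8]/[C:4](N)=[N:5]/N`? Start at C4, the carbon in the middle of the chain. It carries an amino group, a single bond to O8 and a double bond to N5. O8 links C4 to C2, and C2 is the methylene end of an ethyl group, with its methyl group as the only other heavy neighbour. N5 carries a further amino group, which makes a nitrogen-nitrogen single bond at that end of the double bond.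

Which bonds change, and between which atoms? C2-N5 forms and C2-O8 breaks. C4-O8 rises to a double bond, and C4-N5 drops to a single bond. How are the reacting atoms joined at the saddle point? There, C2, O8, C4 and N5 form a ring of four atoms.

And what is new in the product, `C[CH2:2][N:5](N)[C:4](N)=[O:8]`? The new bond is C2-N5: N5 now bears the ethyl group, its amino group and C4, while C4 bears a carbonyl oxygen, O8, beside its own amino group.

In this class one molecule passes through the saddle point; level, geometries and harmonic frequencies: B3LYP-D3(BJ)/def2-SVP; an ideal gas, 298.15 K, 1 atm; barriers count from the minimum at the reactant end of the path. To reach a free energy of activation the electronic barrier is corrected for zero-point energy, for thermal enthalpy and, through minus the temperature times its change, for entropy. The electronic barrier of this step, 48.8 kcal/mol, becomes 46.4 kcal/mol in free energy: the correction amounts to -2.4 kcal/mol. -0.1 kcal/mol is the entropy term by itself: translation and nearly all rotation of the single molecule carry through to the saddle point unchanged. Over 46 counted steps of the class: a median correction of -1.9 kcal/mol, -3.6 kcal/mol to -0.4 kcal/mol for four in five; this step's correction lies inside that range. With 1.9 kcal/mol taken off, the electronic barrier met the barrier in free energy within 1.7 kcal/mol in at least four of five counted steps; the same serves for a further step of the class. 48.8 kcal/mol less 1.9 kcal/mol leaves 46.9 kcal/mol; computed: 46.4 kcal/mol; the gap, 0.5 kcal/mol, lies inside the margin.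

How often such an estimate holds was counted on some computed cases of the class; for further cases it may hold less often.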